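`Cl[c:1]1o[cH:4][cH:7][cH:2]1.CNC(=O)[CH:8]=[CH2:6]`

Six atoms carry all the change in this cycloaddition: at the saddle point the reacting atoms C1, C2, C7, C4, C8 and C6 form a ring of six, in an endo arrangement with the amide carbonyl group s-cis to the C6-C8 double bond. The furan partner is `Cl[c:1]1o[cH:4][cH:7][cH:2]1`, with chlorine on C1 and the ring oxygen joining C1 to C4. The alkene partner is `CNC(=O)[CH:8]=[CH2:6]`, in which C8 bears the methylamide group and C6 is the methylene end. The product `CNC(=O)[C@@H:8]1[C@H:4]2O[C@:1](Cl)([CH:2]=[CH:7]2)[CH2:6]1` shows what has to happen. C1-C6 forms and C4-C8 forms. C1-C2 drops to a single bond, C7-C4 drops to a single bond, and C6-C8 drops to a single bond. C2-C7 rises to a double bond. The oxygen stays bonded to C1 and C4 and becomes the bridge of the bicyclic product, and the chlorine stays on C1, now a bridgehead.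

The saddle point and the minima on both sides were optimised at B3LYP-D3(BJ)/def2-SVP in the gas phase; every other level discussed below is a single point on those structures. Three things are open. How high is the barrier at the level of the geometries? What does each of the other levels give for the same saddle point? By how much does each differ from the level of the geometries, and in which direction?

A convention comes before any energy: what follows is electronic energy at B3LYP-D3(BJ)/def2-SVP in the gas phase wherever nothing else is named, with each barrier counted from the separated molecules. For the addition of the acrylamide to the chlorofuran the calculation gives a barrier in electronic energy above the separated molecules at B3LYP-D3(BJ)/def2-SVP in the gas phase that comes to 14.0 kcal/mol. Across the whole series of levels, keeping the structures of the saddle point and of the minima on both sides as B3LYP-D3(BJ)/def2-SVP gave them, the barrier in electronic energy above the separated molecules in the gas phase is 14.0 kcal/mol at B3LYP-D3(BJ)/def2-SVP, 18.1 kcal/mol at B3LYP-D3(BJ)/def2-TZVP, 14.1 kcal/mol at M06-2X/6-31G(d), 18.0 kcal/mol at M06-2X/def2-TZVP, 13.8 kcal/mol at PBE0-D3(BJ)/def2-TZVP and 20.4 kcal/mol at ωB97X-D/def2-TZVP.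

The reaction energies form a separate set. The optimisation level yields a reaction energy in electronic energy between the separate, relaxed molecules of the two sides at B3LYP-D3(BJ)/def2-SVP in the gas phase that comes to -13.2 kcal/mol. With the same functional in the other basis set the result is a reaction energy in electronic energy between the separate, relaxed molecules of the two sides at B3LYP-D3(BJ)/def2-TZVP//B3LYP-D3(BJ)/def2-SVP in the gas phase that comes to -8.4 kcal/mol. The two single points that come next are a reaction energy in electronic energy between the separate, relaxed molecules of the two sides at M06-2X/6-31G(d)//B3LYP-D3(BJ)/def2-SVP in the gas phase that comes to -20.1 kcal/mol and a reaction energy in electronic energy between the separate, relaxed molecules of the two sides at M06-2X/def2-TZVP//B3LYP-D3(BJ)/def2-SVP in the gas phase that comes to -14.0 kcal/mol. The remaining two are a reaction energy in electronic energy between the separate, relaxed molecules of the two sides at PBE0-D3(BJ)/def2-TZVP//B3LYP-D3(BJ)/def2-SVP in the gas phase that comes to -18.4 kcal/mol and a reaction energy in electronic energy between the separate, relaxed molecules of the two sides at ωB97X-D/def2-TZVP//B3LYP-D3(BJ)/def2-SVP in the gas phase that comes to -14.6 kcal/mol.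

The shifts of the barrier against the level of the geometries can now be taken in the same order. To begin, going from B3LYP-D3(BJ)/def2-SVP to B3LYP-D3(BJ)/def2-TZVP//B3LYP-D3(BJ)/def2-SVP, in electronic energy in the gas phase, raises the barrier, counted from the separated molecules, by 4.1 kcal/mol. Next, going from B3LYP-D3(BJ)/def2-SVP to M06-2X/6-31G(d)//B3LYP-D3(BJ)/def2-SVP, in electronic energy in the gas phase, moves the barrier, counted from the separated molecules, by 0.1 kcal/mol, which counts as about the same. Then going from B3LYP-D3(BJ)/def2-SVP to M06-2X/def2-TZVP//B3LYP-D3(BJ)/def2-SVP, in electronic energy in the gas phase, raises the barrier, counted from the separated molecules, by 4.0 kcal/mol. Further, going from B3LYP-D3(BJ)/def2-SVP to PBE0-D3(BJ)/def2-TZVP//B3LYP-D3(BJ)/def2-SVP, in electronic energy in the gas phase, moves the barrier, counted from the separated molecules, by 0.2 kcal/mol, which counts as about the same. Finally, going from B3LYP-D3(BJ)/def2-SVP to ωB97X-D/def2-TZVP//B3LYP-D3(BJ)/def2-SVP, in electronic energy in the gas phase, raises the barrier, counted from the separated molecules, by 6.4 kcal/mol.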